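Which number is the barrier of this step, when one saddle point can be quoted with several?

Let us begin with the drawing, before any energy, and read it slowly: `Clc1ccccc1[B:3](c1ccccc1Cl)[CH2:9][C:7]#[N:1]>>Clc1ccccc1[B:3](c1ccccc1Cl)[N:1]=[C:7]=[CH2:9]`. On the left, boron B3 carries two ortho-chlorophenyl rings and a methylene carbon, C9. That carbon in turn carries the cyano group, with C7 triple-bonded to N1. On the right, the two rings are still on B3, but B3 is now bonded to N1, and N1, C7 and C9 form a chain of two double bonds with a methylene end. So B3-N1 forms and B3-C9 breaks. C9-C7 gains double-bond character, and C7-N1 is drawn triple on the left and double on the right.

As drawn, from left to right, this step is a 1,3 shift of boron from carbon to nitrogen in alpha-boryl nitriles.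

Now your question divides into smaller ones. How high is the saddle point between these two structures? From which point is its height counted? What becomes of the number when the same geometries are treated at another level, and what becomes of it in a surrounding medium?

We need a convention to talk about energies at all: the level is ωB97M-V/def2-TZVP//B3LYP-D3(BJ)/def2-SVP in the gas phase, the energies are given in electronic energy and a barrier is counted from the reactant at its lowest located minimum, unless something else is named. On that footing, the calculation arrives at a barrier of 26.3 kcal/mol in electronic energy above the reactant at its lowest located minimum at ωB97M-V/def2-TZVP//B3LYP-D3(BJ)/def2-SVP in the gas phase.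

Take the starting point next. One molecule stands on the left of the drawing. The minimum at the reactant end of the path is a starting point of its own, and from it the climb comes out as a barrier of 26.3 kcal/mol in electronic energy above the minimum at the reactant end of the path at ωB97M-V/def2-TZVP//B3LYP-D3(BJ)/def2-SVP in the gas phase.

Now keep the geometries as they are and change only the level. Here are all five side by side: the barrier in electronic energy above the reactant at its lowest located minimum in the gas phase, always with the saddle point and the minima on both sides as optimised at B3LYP-D3(BJ)/def2-SVP, comes to 27.7 kcal/mol at B3LYP-D3(BJ)/def2-SVP, 30.8 kcal/mol at B3LYP/6-31G(d), 25.2 kcal/mol at M06-2X/6-311+G(d,p), 29.3 kcal/mol at ωB97X-D/6-311+G(d,p) and 26.3 kcal/mol at ωB97M-V/def2-TZVP.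

Each of these can be set against the level at which the geometries were optimised. Taking them in turn, in electronic energy in the gas phase, the change from B3LYP-D3(BJ)/def2-SVP to B3LYP/6-31G(d)//B3LYP-D3(BJ)/def2-SVP raises the barrier, counted from the reactant at its lowest located minimum, by 3.1 kcal/mol. Next, in electronic energy in the gas phase, the change from B3LYP-D3(BJ)/def2-SVP to M06-2X/6-311+G(d,p)//B3LYP-D3(BJ)/def2-SVP lowers the barrier, counted from the reactant at its lowest located minimum, by 2.5 kcal/mol. And in electronic energy in the gas phase, the change from B3LYP-D3(BJ)/def2-SVP to ωB97X-D/6-311+G(d,p)//B3LYP-D3(BJ)/def2-SVP raises the barrier, counted from the reactant at its lowest located minimum, by 1.6 kcal/mol.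

What happens when a continuum surrounds the molecule? With the polar medium, the barrier, counted from the reactant at its lowest located minimum, moves by 0.9 kcal/mol on the way from the gas phase into the SMD (solvation model based on density) continuum model of acetonitrile, at B3LYP-D3(BJ)/def2-SVP, in electronic energy: the two values count as about the same. With the first of the other two models, the barrier, counted from the reactant at its lowest located minimum, moves by 0.6 kcal/mol on the way from the gas phase into a conductor-like polarizable continuum model of toluene, at B3LYP-D3(BJ)/def2-SVP, in electronic energy: the two values count as about the same. With the second, the barrier, counted from the reactant at its lowest located minimum, moves by 0.4 kcal/mol on the way from the gas phase into the SMD (solvation model based on density) continuum model of toluene, at B3LYP-D3(BJ)/def2-SVP, in electronic energy: the two values count as about the same.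

Finally, where does the step lead, once the boron has reached nitrogen?

The step has a reaction energy of -7.2 kcal/mol in electronic energy between the minima at the two ends of the path at B3LYP-D3(BJ)/def2-SVP in the gas phase.

It also has a reaction energy of -0.6 kcal/mol in electronic energy between the minima at the two ends of the path at ωB97M-V/def2-TZVP//B3LYP-D3(BJ)/def2-SVP in the gas phase.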